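Student: When somebody quotes "the barrier" for this hydrogen shift, which number do they mean?

Tutor: Let us begin with the drawing, `Fc1cc(F)cc([CH2:6]/[CH:2]=[CH:4]\[CH:7]=[CH2:9])c1>>Fc1cc(F)cc(/[CH:6]=[CH:2]/[CH:4]=[CH:7]\[CH3:9])c1`. C6 is a methylene carbon that bears the difluorophenyl ring on one side and the diene chain on the other. The two fluorine atoms sit meta to the point of attachment. The chain runs from C6 through C2, C4 and C7 to the terminal methylene C9. In the step H6-C6 breaks and H6-C9 forms. C6-C2 rises to a double bond, C2-C4 drops to a single bond, C4-C7 rises to a double bond, and C7-C9 drops to a single bond. C9 ends as a methyl group.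

A forecaster who saw only the structures expected the aryl ring on C6 to ease the transfer by spreading out the partial radical or allylic character there. It reasoned that the meta fluorines should matter hardly at all in a neutral hydrogen transfer. For the reaction energy the forecaster reasoned that the product should gain from joining the diene to the ring. It thought that the cis double bond would cost something, and it expected the product to lie below the reactant.

Now a convention is needed: energies are given in electronic energy at ωB97M-V/def2-TZVP//B3LYP-D3(BJ)/def2-SVP in the gas phase, unless something else is named, and a barrier is counted from the reactant at its lowest located minimum. With that fixed, the saddle point stands at a 35.4 kcal/mol barrier in electronic energy above the reactant at its lowest located minimum at ωB97M-V/def2-TZVP//B3LYP-D3(BJ)/def2-SVP in the gas phase. The blind forecast of 32.0 kcal/mol for the barrier in electronic energy above the reactant at its lowest located minimum at ωB97M-V/def2-TZVP//B3LYP-D3(BJ)/def2-SVP in the gas phase came out 3.4 kcal/mol too low. Across the step the calculation gives a -4.6 kcal/mol reaction energy in electronic energy between the separate, relaxed molecules of the two sides at ωB97M-V/def2-TZVP//B3LYP-D3(BJ)/def2-SVP in the gas phase. On that energy, the blind forecast of -6.0 kcal/mol for the reaction energy in electronic energy between the separate, relaxed molecules of the two sides at ωB97M-V/def2-TZVP//B3LYP-D3(BJ)/def2-SVP in the gas phase came out 1.4 kcal/mol too low, which counts as a hit.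

The starting point is the next thing to vary. The same saddle point also has a 32.9 kcal/mol barrier in electronic energy above the minimum at the reactant end of the path at ωB97M-V/def2-TZVP//B3LYP-D3(BJ)/def2-SVP in the gas phase.

Then the level of theory, with the geometries kept: the barrier in electronic energy above the reactant at its lowest located minimum in the gas phase, always with the saddle point and the minima on both sides as optimised at B3LYP-D3(BJ)/def2-SVP, comes to 31.0 kcal/mol at B3LYP-D3(BJ)/def2-SVP, 34.9 kcal/mol at M06-2X/def2-TZVP, 29.2 kcal/mol at PBE0-D3(BJ)/def2-SVP, 35.0 kcal/mol at ωB97X-D/def2-TZVP and 35.4 kcal/mol at ωB97M-V/def2-TZVP. Taken one at a time, set against B3LYP-D3(BJ)/def2-SVP, PBE0-D3(BJ)/def2-SVP//B3LYP-D3(BJ)/def2-SVP lowers the barrier, counted from the reactant at its lowest located minimum, by 1.8 kcal/mol, both in electronic energy in the gas phase. Next, set against B3LYP-D3(BJ)/def2-SVP, M06-2X/def2-TZVP//B3LYP-D3(BJ)/def2-SVP raises the barrier, counted from the reactant at its lowest located minimum, by 3.9 kcal/mol, both in electronic energy in the gas phase. Likewise, set against B3LYP-D3(BJ)/def2-SVP, ωB97X-D/def2-TZVP//B3LYP-D3(BJ)/def2-SVP raises the barrier, counted from the reactant at its lowest located minimum, by 4.0 kcal/mol, both in electronic energy in the gas phase.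

The medium comes at the end. For acetonitrile, going from the gas phase to the SMD (solvation model based on density) continuum model of acetonitrile at B3LYP-D3(BJ)/def2-SVP, in electronic energy, moves the barrier, counted from the reactant at its lowest located minimum, by 0.1 kcal/mol, which counts as about the same. For toluene, going from the gas phase to the SMD (solvation model based on density) continuum model of toluene at B3LYP-D3(BJ)/def2-SVP, in electronic energy, moves the barrier, counted from the reactant at its lowest located minimum, by 0.2 kcal/mol, which counts as about the same.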